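`C[C:3]#[CH:4].C1CC1[S:7][OH:9]>>C/[CH:3]=[CH:4]/[S@:7](C1CC1)=[O:9]`

`C[C:3]#[CH:4].COc1ccc([S:7][OH:9])cc1>>COc1ccc([S@@:7](/[CH:4]=[CH:3]/C)=[O:9])cc1`

Each of the two reactions drawn here, read from left to right, is a syn addition of a sulfenic acid to an alkyne over five centres, giving the vinyl sulfoxide.

The single change between the two structures is the group on S7: the cyclopropyl member has a three-membered carbon ring there, and the 4-methoxyphenyl member has a benzene ring with a methoxy group para to S7. The alkyne is propyne in both, with the methyl group on C3 and the terminal hydrogen on C4. In the other molecule, a sulfenic acid, S7 carries the varied group and O9, and O9 carries H9. In both members the C3-H9 bond and the C4-S7 bond form and the O9-H9 bond breaks. H9 thus moves from oxygen to the internal alkyne carbon, while sulfur joins the terminal one. The varied group sits directly on S7, an atom that gains a bond, and none of its own bonds changes. Each product is a propenyl sulfoxide: S7 carries the varied group, O9 and C4, and the product is drawn with the S7-O9 bond now double and with C3 and C4 joined by a double bond, with the methyl group trans to S7 and H9 cis to it.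

Electronic energy and the level B3LYP-D3(BJ)/def2-SVP apply to every barrier here; for either member a barrier is the height above the separated molecules; a gap is called only where it is larger than 1.0 kcal/mol; no structure is optimised anew in the solvent model: the geometries are the gas-phase ones.

The cyclopropyl member comes to a barrier of 11.8 kcal/mol in the gas phase, the 4-methoxyphenyl member to one of 10.9 kcal/mol; at 0.9 kcal/mol apart the two are too close to call.

The barriers in a conductor-like polarizable continuum model of toluene are 13.9 kcal/mol for the cyclopropyl member and 12.8 kcal/mol for the 4-methoxyphenyl member; between the two lies a gap of 1.1 kcal/mol, the 4-methoxyphenyl member being the lower.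

The cyclopropyl member's barrier moves by +2.1 kcal/mol from the gas phase to the conductor-like model of toluene, the 4-methoxyphenyl member's by +1.9 kcal/mol; the gap between the two, counted as the 4-methoxyphenyl member's barrier less the cyclopropyl member's, changes from -0.9 kcal/mol to -1.1 kcal/mol, by 0.2 kcal/mol.

Across 274 counted pairs of 197 reactions in this class, by size, the median move is 1.8 kcal/mol for a barrier and 0.2 kcal/mol for a gap, and eight gaps of ten move by 0.4 kcal/mol or less; among the 119 pairs with a called gap in the gas phase the order is the same in the conductor-like model of toluene for 111, the other way round for none and too close to call for 8; this pair is among those counted.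

For a further pair of this class, the estimate of the gap in the conductor-like model of toluene is the gap in the gas phase, to within 0.4 kcal/mol in eight cases of ten; the barriers themselves move at least twice as far: 1.8 kcal/mol in the median against 0.2 kcal/mol; these numbers are on the change of medium alone, not on how true the continuum model is.

Worked on this pair: a move of 0.2 kcal/mol, within the allowance of 0.4 kcal/mol; in the gas phase the two are too close to call; in the conductor-like model of toluene the 4-methoxyphenyl member has the lower barrier.

How often such an estimate holds was counted on some computed cases of the class; for further cases it may hold less often.

On the same geometries the more reliable ωB97M-V/def2-TZVP gives gas-phase barriers of 19.0 kcal/mol for the cyclopropyl member and 16.6 kcal/mol for the 4-methoxyphenyl member. By those values the 4-methoxyphenyl member has the lower barrier.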